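What does it cost to carry one hydrogen from one end of this chain to the other, and where does that hydrogen stand at the top of the climb? Look at the step as drawn: `Fc1ccc([C:5]#[N+:1][CH-:10]/[CH:2]=[CH:3]\[CH3:9])cc1>>Fc1ccc(/[CH:5]=[N:1]/[CH:10]=[CH:2]\[CH:3]=[CH2:9])cc1`. As drawn, from left to right, this step is a [1,6] shift of hydrogen from a methyl group, cis to the dipole on the far carbon of the vinyl group, to the nitrile carbon of a C-vinyl nitrile ylide, giving a 2-azatriene.

Now read the structures with me. On the left, C5 carries the fluorinated benzene ring and is triple-bonded to N1, which bears the positive charge. C10 bears the negative charge, and from it the chain runs through C2 and C3 to the methyl carbon C9, which holds H9. On the right, C5 holds the former H9 and N1 is neutral. What must change? H9-C5 forms and H9-C9 breaks. Along the chain, N1-C5 drops from a triple to a double bond, C2-C10 rises to a double bond, C3-C2 drops to a single bond and C9-C3 rises to a double bond.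

Ask three things. How long are the two bonds to H9 at the saddle point? Has one of them come further than the other? And what charge does H9 carry on the way?

Start with the lengths. The path opens with H9-C9 at 1.10 Å at the reactant end of the path and closes with H9-C5 at 1.11 Å at the product end of the path. At the top, the optimised structure has a single imaginary frequency of 1084i cm-1 and lengths of 1.44 Å for H9-C5 and 1.30 Å for H9-C9 at the transition state. Now for progress: charges are IAO charges and bond orders are Wiberg bond orders in the IAO basis, at B3LYP-D3(BJ)/def2-SVP. On that measure, H9-C5 has made 41% of its change in bond order at the transition state, and H9-C9 has made 43% of its change in bond order. H9-C9 and H9-C5 are about equally far along at the transition state.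

Where does that place the transition state? The saddle point is central, and the path runs in one stage. What about the chain? You find C2-C10 with a bond order of 1.30 at the transition state and C3-C2 with a bond order of 1.56. And H9 itself? The calculation has a charge of 0.13 e on H9 at the reactant end of the path, beside a charge of 0.12 e on H9 at the transition state.

Now the cost. Unless something else is named, an energy here is an electronic energy with zero-point energy at ωB97M-V/def2-TZVP on geometries from B3LYP-D3(BJ)/def2-SVP in the gas phase and a barrier is counted from the reactant at its lowest located minimum. For this step the calculation gives an 11.2 kcal/mol barrier above the reactant at its lowest located minimum, in electronic energy with zero-point energy at ωB97M-V/def2-TZVP//B3LYP-D3(BJ)/def2-SVP in the gas phase. And where does the step end? It closes with a -29.7 kcal/mol reaction energy between the reactant and the product, each at its lowest located minimum, in electronic energy with zero-point energy at ωB97M-V/def2-TZVP//B3LYP-D3(BJ)/def2-SVP in the gas phase.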